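Question: for the fragmentation `C=[C:3]([O:5][C:6](=O)O)[N:7](C)N>>C[N:7](N)[C:6](=O)O.C=[C:3]=[O:5]`, describe the step from its structures and state how high its barrier is at each level of theory applied to it.

Answer: At the saddle point the reacting atoms C3, O5, C6 and N7 form a ring of four atoms. In the reactant `C=[C:3]([O:5][C:6](=O)O)[N:7](C)N`, C3 is an alkene carbon that carries two substituents. One is the oxygen O5, which links C3 to the carboxyl carbon C6. The other is the nitrogen N7, which bears a methyl group and an amino group. N7 and C6 thus stand three bonds away from each other, with C3 and O5 between them.

The products show what has to happen. In `C[N:7](N)[C:6](=O)O`, N7 is attached to C6, so N7-C6 forms. In `C=[C:3]=[O:5]`, C3 has kept O5 and given up the nitrogen. N7-C3 breaks, C6-O5 breaks, and C3-O5 rises to a double bond. One bond forms and two bonds break in the same step, and one molecule becomes two.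

The geometries of the saddle point and of the minima on both sides were optimised at B3LYP-D3(BJ)/def2-SVP in the gas phase. Every other level is a single point on those geometries. Three questions are open. How high is the barrier at the level of the geometries? What does the dispersion term contribute to it? What do the other levels give for the same saddle point?

On the convention for the energies, what follows is electronic energy at B3LYP-D3(BJ)/def2-SVP in the gas phase wherever nothing else is named, with each barrier counted from the minimum at the reactant end of the path. For the climb to the four-membered ring of reacting atoms, the calculation finds a 29.6 kcal/mol barrier in electronic energy above the minimum at the reactant end of the path at B3LYP-D3(BJ)/def2-SVP in the gas phase. Between the two ends of the path lies a 0.0 kcal/mol reaction energy in electronic energy between the minima at the two ends of the path at B3LYP-D3(BJ)/def2-SVP in the gas phase.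

Next comes this level with its dispersion term left out. The single points yield a 31.5 kcal/mol barrier in electronic energy above the minimum at the reactant end of the path at B3LYP/def2-SVP//B3LYP-D3(BJ)/def2-SVP in the gas phase. Here at B3LYP-D3(BJ)/def2-SVP, in electronic energy, the D3(BJ) dispersion term lowers the barrier, counted from the minimum at the reactant end of the path, by 1.9 kcal/mol. The accompanying value for the whole step is a -0.4 kcal/mol reaction energy in electronic energy between the minima at the two ends of the path at B3LYP/def2-SVP//B3LYP-D3(BJ)/def2-SVP in the gas phase.

The next level pairs another functional with another basis set. Its result is a 30.5 kcal/mol barrier in electronic energy above the minimum at the reactant end of the path at M06-2X/def2-TZVP//B3LYP-D3(BJ)/def2-SVP in the gas phase. Against the level of the geometries, going from B3LYP-D3(BJ)/def2-SVP to M06-2X/def2-TZVP//B3LYP-D3(BJ)/def2-SVP, in electronic energy in the gas phase, moves the barrier, counted from the minimum at the reactant end of the path, by 1.0 kcal/mol, which counts as about the same. For the fragmentation as a whole it returns a 0.9 kcal/mol reaction energy in electronic energy between the minima at the two ends of the path at M06-2X/def2-TZVP//B3LYP-D3(BJ)/def2-SVP in the gas phase.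

The remaining level keeps that basis set and changes the functional once again. For the fragmentation as a whole it has a -0.4 kcal/mol reaction energy in electronic energy between the minima at the two ends of the path at ωB97M-V/def2-TZVP//B3LYP-D3(BJ)/def2-SVP in the gas phase. For the saddle point it comes to a 28.6 kcal/mol barrier in electronic energy above the minimum at the reactant end of the path at ωB97M-V/def2-TZVP//B3LYP-D3(BJ)/def2-SVP in the gas phase. As for the shift, going from B3LYP-D3(BJ)/def2-SVP to ωB97M-V/def2-TZVP//B3LYP-D3(BJ)/def2-SVP, in electronic energy in the gas phase, moves the barrier, counted from the minimum at the reactant end of the path, by 0.9 kcal/mol, which counts as about the same.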